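Which bonds have to be made and broken, and between which labelled atoms, in `CC(=O)[N-:6][N+:5](C)=[CH2:2].C1CC1[CH:3]=[CH2:9]>>CC(=O)[N:6]1[N:5](C)[CH2:2][C@@H:3](C2CC2)[CH2:9]1`?

As drawn, from left to right, this step is a 1,3-dipolar cycloaddition of an azomethine imine to an alkene.

Two bonds form, C2-C3 and N6-C9, and none breaks outright. C2-N5 drops to a single bond, and C3-C9 drops to a single bond.

What does each molecule bring? In the azomethine imine `[CH2:2]=[N+:5](C)[N-:6]C(C)=O`, N5 carries the formal positive charge and N6 the formal negative charge. In the alkene `[CH2:9]=[CH:3]C1CC1`, C3 and C9 share the double bond.

What sits at the reacting atoms? C2 is a methylene end, and its partner N5 bears a methyl group. N6 bears an acetyl group, joined through the carbonyl carbon. C3 bears the cyclopropyl group and one hydrogen, and C9 is a methylene end.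

What does the drawing show at the end? The product `CC(=O)[N:6]1[CH2:9][C@H:3](C2CC2)[CH2:2][N:5]1C` is neutral and holds a five-membered ring, in which N5 and N6 are neighbours. C3 is its one stereocentre.

Barriers are told in electronic energy, at B3LYP-D3(BJ)/def2-SVP; nothing was optimised in a solvent model: the gas-phase geometries are kept, and the energy in such a model is computed on them as they are; a barrier is counted from the separated molecules. The transition state computed for this step is the endo one. The barrier of this step is 8.0 kcal/mol in the gas phase, 9.3 kcal/mol in a conductor-like polarizable continuum model of toluene, a shift of +1.3 kcal/mol with the change of medium. In the class as counted, 222 steps, the median of the shifts is +1.6 kcal/mol, and +0.8 kcal/mol to +2.6 kcal/mol is the span of eight in ten; this step is one of the counted; it lies within that span. Where a further step of this class comes in, the class's rule gives that step's barrier in the conductor-like model of toluene as the one in the gas phase plus 1.6 kcal/mol, the margin being 1.0 kcal/mol (so far does the span reach from its median); the margin is on the shift alone, not on how true the continuum model is; at 1.0 kcal/mol the margin is over half of the median's 1.6 kcal/mol: the rule says which way the barrier shifts rather than how far. This step's barrier by the rule is 8.0 kcal/mol plus 1.6 kcal/mol, which is 9.6 kcal/mol, and the calculation in the conductor-like model of toluene has 9.3 kcal/mol, a distance of 0.3 kcal/mol, inside the margin; without the 1.6 kcal/mol of the rule the gap is 1.3 kcal/mol.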